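`C[C-:4]=[N+:2]=[C:3](N)[CH:6](N)[CH2:9]C`

Before any energy is quoted, which bonds have to change? C9-C4 forms and C9-C6 breaks. That is the whole of the making and breaking in `C[C-:4]=[N+:2]=[C:3](N)[CH:6](N)[CH2:9]C>>C/[C:4](=[N:2]/[C:3](N)=[CH:6]/N)[CH2:9]C`.

What do the drawn structures say about the atoms involved? In the reactant `C[C-:4]=[N+:2]=[C:3](N)[CH:6](N)[CH2:9]C`, C4 carries the formal negative charge and is double-bonded to N2, which carries the formal positive charge and is double-bonded in turn to C3. C3 holds an amino group and is joined to C6, and C6 holds a second amino group and the ethyl group that begins at C9. In the product `C/[C:4](=[N:2]/[C:3](N)=[CH:6]/N)[CH2:9]C` the ethyl group stands on C4, and the formal charges are gone. C3-C6 rises to a double bond. C3-N2 drops to a single bond. The ethyl group therefore passes from C6 to C4 across the chain of C3 and N2, all in the same step.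

What has to be fixed before a barrier means anything? The convention, stated once: unless something else is named, an energy here is an electronic energy at B3LYP-D3(BJ)/def2-SVP in the gas phase, and a barrier is counted from the minimum at the reactant end of the path. The saddle point and the minima on both sides were optimised at B3LYP-D3(BJ)/def2-SVP, and each of the other levels enters as a single point on those structures.

That leaves open questions. How much of the barrier belongs to the dispersion term? What does a change to the other level do to it? How high is the barrier in each case?

On the dispersion term, at B3LYP-D3(BJ)/def2-SVP, in electronic energy, the D3(BJ) dispersion term lowers the barrier, counted from the minimum at the reactant end of the path, by 1.6 kcal/mol.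

As for the change of level, going from B3LYP-D3(BJ)/def2-SVP to ωB97M-V/def2-TZVP//B3LYP-D3(BJ)/def2-SVP, in electronic energy in the gas phase, raises the barrier, counted from the minimum at the reactant end of the path, by 3.4 kcal/mol.

How high, then, is the climb that the ethyl group faces on its way from C6 to C4? In the calculation, keeping the structures of the saddle point and of the minima on both sides as B3LYP-D3(BJ)/def2-SVP gave them, the barrier in electronic energy above the minimum at the reactant end of the path in the gas phase is 47.9 kcal/mol at B3LYP-D3(BJ)/def2-SVP, 49.5 kcal/mol at B3LYP/def2-SVP and 51.2 kcal/mol at ωB97M-V/def2-TZVP.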